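What does "the barrier" mean for the step `n1nn[nH]c1Cc1[c:5](nc(CCCC)n1Cc1cccc(-c2nnn[nH]2)c1)[Cl:2].C[NH:6]C>>[c:5]1(c(Cc2nnn[nH]2)n(c(CCCC)n1)Cc1cccc(-c2nnn[nH]2)c1)[NH+:6](C)C.[Cl-:2]`?

The bond C5-N6 has to be made and the bond C5-Cl2 has to be broken. The step is an attack by a neutral amine at a heteroaryl carbon that bears chlorine. C5 is a ring carbon of the substrate and is bonded to Cl2 as drawn; N6 is the nitrogen of the dimethylamine, which bears two methyl groups and one hydrogen. The ring that carries the butyl chain has five atoms, two of them nitrogen. In the product N6 is bonded to C5, keeps its hydrogen and its two methyl groups, and carries a positive formal charge, while chlorine stands apart as chloride. Both sides are neutral overall.

How high does the saddle point between these two sides stand? How does that number change with the kind of energy? From where is it counted?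

Now for the energies: the measure is gas-phase electronic energy, from the separate molecules, if nothing else is said. A neural network potential named OrbMol v2 provided both geometries and energies. Taken on these terms, this step has a 32.5 kcal/mol barrier, in electronic energy, above the isolated molecules. A single initial conformer stands behind the barrier.

The treatment of low modes after Grimme gives each vibration an entropy between that of a harmonic oscillator and that of a free rotor, the softer the vibration the closer to the rotor, while zero-point energy and enthalpy stay harmonic. The same saddle point then carries a 46.3 kcal/mol barrier, in free energy (1 atm, 298 K, low modes treated after Grimme), above the separate molecules. In free energy, the barrier counted from the isolated molecules is 13.8 kcal/mol above its value in electronic energy.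

From where is the barrier counted? Counting from the complex of the two partners instead of the isolated molecules puts 6.6 kcal/mol on the electronic barrier. Counted that way, the saddle point has a 39.1 kcal/mol barrier, in electronic energy, above the partners' complex. In free energy, the same saddle point carries a 40.8 kcal/mol barrier, in free energy, above the complex of both partners.

And where does the step lead? This step has a 0.1 kcal/mol reaction energy, in electronic energy, between the two end minima, the products lying together as an ion pair (a count that starts at the reactant complex). The potential aims to copy ωB97M-V with def2-TZVPD. To agree with DFT on similar steps, the energy of the saddle point was lowered by three tenths of a kcal/mol.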